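`CCC(=O)C(C)(C)[c:7]1[n:6][s:5][c:8](=O)[o:1]1>>CCC(=O)C(C)(C)[C:7]#[N+:6][S-:5].O=[C:8]=[O:1]`

`CC(C)(C1OCCO1)[c:7]1[n:6][s:5][c:8](=O)[o:1]1>>CC(C)(C1OCCO1)[C:7]#[N+:6][S-:5].O=[C:8]=[O:1]`

The pair shown is made of two reactions of a single class: from left to right as drawn, a loss of carbon dioxide from a 1,3,4-oxathiazol-2-one to a nitrile sulfide each time.

Same in both members: a five-membered ring of O1, C7, N6, S5 and C8 on the left-hand side, with a second, exocyclic oxygen double-bonded to C8, and C7 carrying a carbon that bears two methyl groups. Same on the right-hand side too: an open chain of C7, N6 and S5 on that carbon, with a formal plus on N6 and a formal minus on S5, and a separate molecule of carbon dioxide made of C8, O1 and the exocyclic oxygen. Two bonds are gone on the right-hand side: C7-O1 and S5-C8, and the ring is gone with them. In their place the right-hand side has C7-N6 drawn as a triple bond and C8-O1 as a double bond. The one changed group stands on the carbon with the two methyl groups. The propanoyl member has a propanoyl group there, joined through its carbonyl carbon. The 1,3-dioxolan-2-yl member has a 1,3-dioxolan-2-yl group, a five-membered ring with two oxygens, joined through the ring carbon between them. On both sides of each reaction the group sits two bonds from C7, on none of the atoms whose bonds change and next to none of them.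

Structures are not part of the comparison: reactants and products are the gas-phase ones in both media; the four reaction energies are electronic energies, computed at B3LYP-D3(BJ)/def2-SVP; which member has the lower, that is the more negative, reaction energy is said only for differences above 1.0 kcal/mol; a reaction energy is, for both members, the difference between the separate, relaxed molecules of the two sides, left-hand side subtracted from right-hand side.

In the gas phase the reaction energy of the propanoyl member is 16.4 kcal/mol and that of the 1,3-dioxolan-2-yl member 14.2 kcal/mol: a difference of 2.2 kcal/mol, and the 1,3-dioxolan-2-yl member lies lower.

The reaction energies in a conductor-like polarizable continuum model of acetonitrile are 13.5 kcal/mol (the propanoyl member) and 12.2 kcal/mol (the 1,3-dioxolan-2-yl member); the two differ by 1.3 kcal/mol, with the 1,3-dioxolan-2-yl member the lower.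

The 1,3-dioxolan-2-yl member's reaction energy less the propanoyl member's equals the energy of an exchange on paper, in which the 1,3-dioxolan-2-yl member's reaction runs forwards and the propanoyl member's backwards.

From the gas phase to the conductor-like model of acetonitrile, -2.9 kcal/mol is the shift of the propanoyl member's reaction energy and -2.0 kcal/mol that of the 1,3-dioxolan-2-yl member's; the difference reads -2.2 kcal/mol in the gas phase and -1.3 kcal/mol in the conductor-like model of acetonitrile and so changes by 0.9 kcal/mol.

Within the class (189 counted pairs from 157 reactions), signs aside, the median is 2.4 kcal/mol for a reaction energy's shift and 0.3 kcal/mol for a difference's change, and 0.8 kcal/mol bounds the change in eight pairs out of ten; a lower member is named in the gas phase in 50 pairs; in the conductor-like model of acetonitrile that member stays lower in 33, gives way in none, and the call is too close in 17; this pair was itself counted.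

On a further pair from this class, the difference in the conductor-like model of acetonitrile can be put equal to the one in the gas phase, a rule that is off by 0.8 kcal/mol or less eight times out of ten; in 33 of the 50 ranked pairs the lower member stays the same; the 0.3 kcal/mol of a difference compares with 2.4 kcal/mol for a reaction energy on its own: at least double; what is measured is the change of medium, not the error of the continuum model.

The rule, applied to this pair, misses by 0.9 kcal/mol, outside the 0.8 kcal/mol allowed; the 1,3-dioxolan-2-yl member stays the lower member, in the gas phase and in the conductor-like model of acetonitrile.

How often such an estimate holds was counted on some computed cases of the class; for further cases it may hold less often.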